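`C[Si](C)(C)[N:7]=[N+:2]=[N-:6].Clc1cccc([C:1]#[CH:8])c1`

What sits on the reacting atoms? A trimethylsilyl group is attached to N7, which is one end of the three-nitrogen chain N7, N2, N6. In the other molecule, C1 bears a chlorophenyl ring with its chlorine meta to the alkyne, and C8 bears a hydrogen. The step as drawn is `C[Si](C)(C)[N:7]=[N+:2]=[N-:6].Clc1cccc([C:1]#[CH:8])c1>>C[Si](C)(C)[n:7]1[n:2][n:6][c:1](-c2cccc(Cl)c2)[cH:8]1`.

What must change? N7-C8 and N6-C1 are new bonds, and a five-membered ring closes, with the silyl group on N7 and the aryl ring on C1. The step drawn here, read from left to right, is a 1,3-dipolar cycloaddition of an azide to an alkyne.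

What might one anticipate from these structures alone? The forecaster reasoned that the azide and the alkyne would both have to bend toward one another at a cost in distortion energy. The forecaster assumed that the silyl group on N7 would leave the approach to C8 largely free. The forecaster judged the effect of the chlorine on the barrier to be small. The forecaster reasoned that the reaction should release energy because two pi bonds would give way to two sigma bonds and a triazole ring would appear.

How high is the saddle point? Unless the sentence names something else, read every energy as electronic energy at ωB97M-V/def2-TZVP on geometries from B3LYP-D3(BJ)/def2-SVP in the gas phase and every barrier as measured from the separated molecules. The calculation gives a barrier of 22.2 kcal/mol above the separated molecules, in electronic energy at ωB97M-V/def2-TZVP//B3LYP-D3(BJ)/def2-SVP in the gas phase. The blind forecast of 25.0 kcal/mol for the barrier in electronic energy above the separated molecules at ωB97M-V/def2-TZVP//B3LYP-D3(BJ)/def2-SVP in the gas phase turned out 2.8 kcal/mol too high.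

What happens to that figure as the kind of energy changes? Zero-point energy comes in first, giving a barrier of 22.7 kcal/mol above the separated molecules, in electronic energy with zero-point energy at ωB97M-V/def2-TZVP//B3LYP-D3(BJ)/def2-SVP in the gas phase. The enthalpy of activation is the heat taken up in reaching the transition state from the reactants at constant pressure. The next value on the path of kinds is a barrier of 22.5 kcal/mol above the separated molecules, in enthalpy at ωB97M-V/def2-TZVP//B3LYP-D3(BJ)/def2-SVP in the gas phase. Going from electronic energy to free energy (harmonic, 1 atm) at B3LYP-D3(BJ)/def2-SVP in the gas phase raises the barrier, counted from the separated molecules, by 12.6 kcal/mol. With the low modes treated separately, the calculation arrives at a barrier of 36.5 kcal/mol above the separated molecules, in free energy (low modes after Grimme, 1 atm) at ωB97M-V/def2-TZVP//B3LYP-D3(BJ)/def2-SVP in the gas phase.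

The last choice is the standard state. The harmonic route then reaches a barrier of 32.9 kcal/mol above the separated molecules, in free energy (harmonic, 1 M) at ωB97M-V/def2-TZVP//B3LYP-D3(BJ)/def2-SVP in the gas phase. The low-mode route ends at a barrier of 34.6 kcal/mol above the separated molecules, in free energy (low modes after Grimme, 1 M) at ωB97M-V/def2-TZVP//B3LYP-D3(BJ)/def2-SVP in the gas phase.

Where does the step lead? The path ends with a reaction energy of -63.0 kcal/mol between the minima at the two ends of the path, in electronic energy at ωB97M-V/def2-TZVP//B3LYP-D3(BJ)/def2-SVP in the gas phase. The same two minima also show a reaction energy of -60.9 kcal/mol between the minima at the two ends of the path, in electronic energy at B3LYP-D3(BJ)/def2-SVP in the gas phase. The separate molecules show a reaction energy of -68.8 kcal/mol between the separate, relaxed molecules of the two sides, in electronic energy at ωB97M-V/def2-TZVP//B3LYP-D3(BJ)/def2-SVP in the gas phase. The blind forecast of -51.0 kcal/mol for the reaction energy in electronic energy between the separate, relaxed molecules of the two sides at ωB97M-V/def2-TZVP//B3LYP-D3(BJ)/def2-SVP in the gas phase turned out 17.8 kcal/mol too high.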